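`CC[C@@H]1[C@@H](C=O)[C@@H:2]2[CH:9]=[N:1][C@H:7]1[N:5]=[N:4]2`

Start with the groups around the reacting atoms: an ethyl group on the ring carbon next to C7, a formyl group on the ring carbon next to C2, and one hydrogen each on C2 and C7 themselves. The reaction as drawn: `CC[C@@H]1[C@@H](C=O)[C@@H:2]2[CH:9]=[N:1][C@H:7]1[N:5]=[N:4]2>>CC[C@@H]1[C@@H](C=O)[CH:2]=[CH:9][N:1]=[CH:7]1.[N:4]#[N:5]`. As drawn, from left to right, this step is a retro-Diels-Alder loss of dinitrogen from the bridged adduct of an azine and an alkene or allene.

Left side, one molecule: `CC[C@H]1[C@H:7]2[N:1]=[CH:9][C@H:2]([N:4]=[N:5]2)[C@@H]1C=O`, a bridged bicycle in which three two-atom bridges join two bridgehead carbons. The bridgeheads are C2 and C7. One bridge is the azo unit, N4 doubly bonded to N5, with N4 on C2 and N5 on C7. A second bridge is the imine unit, C9 doubly bonded to N1. The third is the pair of saturated carbons holding the ethyl and formyl groups. Right side, two molecules: `CC[C@H]1[CH:7]=[N:1][CH:9]=[CH:2][C@@H]1C=O`, a single six-membered ring with one nitrogen in it, and dinitrogen, `[N:4]#[N:5]`. Gone on the product side are C2-N4 and N5-C7. Atoms that were apart on the left stay apart on the right, which leaves the new bonding to existing pairs. N4-N5 rises to a triple bond. C2-C9 rises to a double bond, C9-N1 drops to a single bond, and N1-C7 rises to a double bond. C2 and C7 are stereocentres on the left and lose that status on the right. Formal charges: none on either side.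

Both reaction energies are differences between the separate, relaxed molecules of the two sides, product side less reactant side; energies, geometries and harmonic frequencies alike come from B3LYP-D3(BJ)/def2-SVP, gas phase; the class is one in which one molecule becomes two; free energies are for ideal gases at 298.15 K, each species at 1 atm. In electronic energy the reaction energy is -30.3 kcal/mol, in free energy -45.5 kcal/mol: this step's correction comes to -15.2 kcal/mol. One molecule ends as two, so vibration has turned into free motion: the entropy term alone comes to -12.8 kcal/mol; the remaining -2.4 kcal/mol of the correction comes from zero-point energy and thermal enthalpy. Across all classes, over 8,144 computed steps in which one molecule becomes two (none larger than 24 non-hydrogen atoms), the correction has a median of -15.1 kcal/mol, and four in five lie between -17.1 kcal/mol and -13.3 kcal/mol; for a step whose class is not counted, that gives: electronic reaction energy less 15.1 kcal/mol, margin 2.0 kcal/mol. That margin comes from the steps counted, most of which lose a small molecule, and does not hold for every class: many steps that split a molecule take off about 18 kcal/mol. In this one class 538 steps are counted: median correction -15.3 kcal/mol, four fifths of them between -15.8 kcal/mol and -14.9 kcal/mol; this step lies inside that range. The class's rule gives a further step's reaction energy in free energy as its electronic reaction energy less 15.3 kcal/mol, give or take 0.5 kcal/mol, as far as that range reaches from the median; a margin here is on the correction alone, not on the reaction energy's own accuracy. Worked on this step, the rule by the count of molecules gives -45.4 kcal/mol; computed: -45.5 kcal/mol; 0.1 kcal/mol apart, inside the count's margin of 2.0 kcal/mol. The class's rule yields -30.3 kcal/mol less 15.3 kcal/mol, that is -45.6 kcal/mol, and leaves 0.1 kcal/mol to the computed -45.5 kcal/mol: inside the class's margin of 0.5 kcal/mol; on this step neither rule is the closer.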